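`O=c1o[cH:5][cH:3][cH:4][cH:2]1.C/[CH:8]=[CH:7]\CO>>C[C@@H:8]1[C@H:5]2OC(=O)[C@H:2]([CH:4]=[CH:3]2)[C@@H:7]1CO`

`O=c1o[cH:5][cH:3][cH:4][cH:2]1.CC/[CH:7]=[CH:8]\C>>CC[C@@H:7]1[C@H:2]2C(=O)O[C@H:5]([CH:3]=[CH:4]2)[C@@H:8]1C`

Each of the two reactions drawn here, read from left to right, is a Diels-Alder reaction of a 2-pyrone with an alkene.

The hydroxymethyl member and the ethyl member start from the same pyrone, a six-membered ring of five carbons and one oxygen, with a carbonyl carbon beside the ring oxygen. Its diene runs C2, C4, C3, C5: C5 is bonded to the ring oxygen and C2 to the carbonyl carbon. The partner in each case is an open-chain alkene with its double bond between C7 and C8, and C8 carries a methyl group in both. In both reactions two bonds form, C2-C7 and C5-C8, and no bond breaks. C7-C8, C2-C4 and C3-C5 each drop to a single bond, and C3-C4 rises to a double bond. The one group that is changed stands on C7: a hydroxymethyl group in the hydroxymethyl member, an ethyl group in the ethyl member. C7 gains a bond in the reaction: the group sits directly on a reacting atom. Each product is a bridged bicyclic lactone. The ester link of the pyrone stays as one bridge, the new double bond forms a second, and the former alkene carbons form the third. The bridgeheads are C2 and C5, and the changed group stands on C7, next to C2.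

At 1.0 kcal/mol or less a gap counts as too close to call; the numbers compared are electronic energies in the gas phase; the geometries come from B3LYP-D3(BJ)/def2-SVP for both levels; for either member a barrier is the height above the separated molecules.

At B3LYP/def2-SVP the calculation gives 26.2 kcal/mol for the hydroxymethyl member and 28.0 kcal/mol for the ethyl member; the gap is 1.8 kcal/mol, and the lower barrier is the hydroxymethyl member's.

At B3LYP-D3(BJ)/def2-SVP, the hydroxymethyl member has a barrier of 15.0 kcal/mol and the ethyl member one of 16.3 kcal/mol; between the two lies a gap of 1.3 kcal/mol, the hydroxymethyl member being the lower.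

From B3LYP/def2-SVP to B3LYP-D3(BJ)/def2-SVP the hydroxymethyl member's barrier moves by -11.2 kcal/mol and the ethyl member's by -11.7 kcal/mol; the gap between the two, counted as the ethyl member's barrier less the hydroxymethyl member's, changes from +1.8 kcal/mol to +1.3 kcal/mol, by 0.5 kcal/mol.

Across 178 counted pairs of 125 reactions in this class, the same change of level moves a barrier by 11.0 kcal/mol in the median and a pair's gap by 0.8 kcal/mol, sizes without sign; eight of ten gaps move by 1.4 kcal/mol or less; the order that is called at B3LYP/def2-SVP, in 122 pairs, stands at B3LYP-D3(BJ)/def2-SVP in 107, is turned round in 1 and is too close to call in 14; this pair is one of those counted.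

If a further pair of this class is in question, the gap at B3LYP-D3(BJ)/def2-SVP is estimated as the gap at B3LYP/def2-SVP, plus or minus 1.4 kcal/mol in eight cases of ten; a single barrier is another matter: its median move, 11.0 kcal/mol, is at least twice the gap's, 0.8 kcal/mol; none of these numbers says how accurate either level is.

With 0.5 kcal/mol, the move of this pair's gap lies within the 1.4 kcal/mol that eight of ten keep; the pair's order holds: the hydroxymethyl member has the lower barrier at B3LYP/def2-SVP and at B3LYP-D3(BJ)/def2-SVP.

How often such an estimate holds was counted on some computed cases of the class; for further cases it may hold less often.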